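`C1[C@@H:6]2[O:9][CH2:8][C:4](=[O:7])[C@H:2]12`

The bonds that change, apart from C4-O7, lie in a ring of five atoms at the saddle point: C2, C4, C8, O9 and C6. In the starting ketone `C1[C@@H:6]2[O:9][CH2:8][C:4](=[O:7])[C@H:2]12` these same atoms make up the oxygen-containing ring, which shares its C6-C2 edge with a cyclopropane. The carbonyl carbon C4 sits between C2 and the methylene carbon C8, and O9 links C8 to C6.

Read the products against that. Formaldehyde `[CH2:8]=[O:9]` carries off C8 and O9, carbon monoxide `[C-:4]#[O+:7]` carries off C4 and O7, and what remains is cyclopropene `[CH:2]1=[CH:6]C1`. Three ring bonds have to go in the same step: C4-C2 breaks, C4-C8 breaks, and O9-C6 breaks. In return C6-C2 rises to a double bond, C8-O9 rises to a double bond, and C4-O7 rises to a triple bond. One molecule falls into three pieces.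

The saddle point and the minima on both sides of it were optimised at B3LYP-D3(BJ)/def2-SVP; the two other levels are single points on those structures. How high is the barrier for tearing three bonds at once? What does the fragmentation cost between the two ends of the path? And by how much does the barrier move when the level changes?

A convention comes before any energy: unless something else is named, an energy here is an electronic energy at B3LYP-D3(BJ)/def2-SVP in the gas phase, and a barrier is counted from the minimum at the reactant end of the path.

For the climb to the saddle point, with the saddle point and the minima on both sides kept as optimised at B3LYP-D3(BJ)/def2-SVP, the barrier in electronic energy above the minimum at the reactant end of the path in the gas phase comes to 80.0 kcal/mol at B3LYP-D3(BJ)/def2-SVP, 82.3 kcal/mol at M06-2X/def2-TZVP and 83.2 kcal/mol at ωB97M-V/def2-TZVP.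

Next, the energy between the two ends of the path. At the level of the geometry the calculation gives a reaction energy of 62.3 kcal/mol in electronic energy between the minima at the two ends of the path at B3LYP-D3(BJ)/def2-SVP in the gas phase. The first single point gives a reaction energy of 58.4 kcal/mol in electronic energy between the minima at the two ends of the path at M06-2X/def2-TZVP//B3LYP-D3(BJ)/def2-SVP in the gas phase. The second single point gives a reaction energy of 58.0 kcal/mol in electronic energy between the minima at the two ends of the path at ωB97M-V/def2-TZVP//B3LYP-D3(BJ)/def2-SVP in the gas phase.

That leaves the shifts in the barrier against the level of the geometry, taken in the same order. According to the calculation, going from B3LYP-D3(BJ)/def2-SVP to M06-2X/def2-TZVP//B3LYP-D3(BJ)/def2-SVP, in electronic energy in the gas phase, raises the barrier, counted from the minimum at the reactant end of the path, by 2.3 kcal/mol. Likewise, going from B3LYP-D3(BJ)/def2-SVP to ωB97M-V/def2-TZVP//B3LYP-D3(BJ)/def2-SVP, in electronic energy in the gas phase, raises the barrier, counted from the minimum at the reactant end of the path, by 3.2 kcal/mol.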